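Exam question: for the step `CC1(C)CC(=O)[N-:9]/[N+:7]1=[CH:8]\C.[CH2:4]=[O:5]>>CC1(C)CC(=O)[N:9]2[N:7]1[C@@H:8](C)[CH2:4][O:5]2`, which bonds change, in what sequence, where does the transition state lie and how high is its barrier?

Two bonds have to be made: C8-C4 and N9-O5. Two others change as drawn: C8-N7 drops to a single bond, and C4-O5 drops to a single bond. No bond is drawn as broken outright.

The first partner, `C/[CH:8]=[N+:7]1\[N-:9]C(=O)CC1(C)C`, is a five-membered ring that contains two nitrogens, a carbonyl group, a methylene group and a carbon with two methyl groups. Its positive formal charge stands on N7, its negative formal charge on N9. N7 carries a double bond to C8, and C8 bears a methyl group and a hydrogen. The second partner, `[CH2:4]=[O:5]`, brings C4 and O5 in its carbon-oxygen double bond, with two hydrogens on C4. The drawing joins carbon to carbon and nitrogen to oxygen. The product `C[C@H:8]1[CH2:4][O:5][N:9]2C(=O)CC(C)(C)[N:7]12` contains two fused five-membered rings. The new ring runs through N7, C8, C4, O5 and N9, and N7 and N9 carry no formal charge there. What the structures leave open is how the two new bonds share the path and where its summit lies.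

The step drawn here, read from left to right, is a 1,3-dipolar cycloaddition of an azomethine imine to a carbonyl group.

This way round is one of two ways in which these two partners could add; calculation alone does not settle which way such partners take in an experiment.

For everything below, energies are given in electronic energy at B3LYP-D3(BJ)/def2-SVP in the gas phase and a barrier is counted from the complex of the two partners, unless something else is named. Besides, the charges are IAO charges and the bond orders are of Wiberg's kind, in the IAO basis.

The atom pairs to watch are C8 with C4 and N9 with O5. In the calculation, once 3% of the stretch of the path in which the bonds change lies behind, the electronic energy at B3LYP-D3(BJ)/def2-SVP in the gas phase has come to 13.8 kcal/mol above the complex of the two partners; C8-C4 measures 2.52 Å (bond order 0.10), N9-O5 measures 2.51 Å (0.05).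

Do C8-C4 and N9-O5 change together or one after the other? Along the path N9-O5 lags behind C8-C4. In the computed profile, C8-C4 is half changed at 39% of the stretch of the path in which the bonds change, and N9-O5 is half changed at 65% of that stretch. The path runs in two stages through a single transition state, with no minimum between them.

How far have the two forming bonds come at the transition state? The two forming bonds have made 52% of their change in bond order at the transition state, on average: by that measure (under 40% early, over 60% late) it is central; where it lies on the way, in per cent of the stretch, is another measure. Where does it lie on the path? The transition state is reached at 50% of the stretch of the path in which the bonds change. Again for C8-C4 and N9-O5, once 50% of the stretch of the path in which the bonds change lies behind, the electronic energy at B3LYP-D3(BJ)/def2-SVP in the gas phase has come to 28.2 kcal/mol above the complex of the two partners; C8-C4 measures 1.76 Å (bond order 0.69), N9-O5 measures 2.14 Å (0.31).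

The climb comes out as a barrier that comes to 28.2 kcal/mol above the complex of the two partners, in electronic energy at B3LYP-D3(BJ)/def2-SVP in the gas phase. Beside it stands a barrier that comes to 30.0 kcal/mol above the complex of the two partners, in electronic energy at ωB97M-V/def2-TZVP//B3LYP-D3(BJ)/def2-SVP in the gas phase.

At 50% of the stretch of the path in which the bonds change, the path is not yet at its end: the energy there lies 5.3 kcal/mol above the minimum at the product end of the path. The step comes with a 22.9 kcal/mol reaction energy between the minima at the two ends of the path, in electronic energy at B3LYP-D3(BJ)/def2-SVP in the gas phase.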